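We start at the board with `C[Si](C)(C)[N:9]=[N+:6]=[N-:7].COC(=O)O[CH:8]=[CH2:5]>>COC(=O)O[C@@H:8]1[N:7]=[N:6][N:9]([Si](C)(C)C)[CH2:5]1`. The azide `C[Si](C)(C)[N:9]=[N+:6]=[N-:7]` carries a trimethylsilyl group on N9, and N7 stands at its other end. In the alkene `[CH2:5]=[CH:8]OC(=O)OC`, C5 is a bare methylene end, and C8 carries the methoxycarbonyloxy group: an oxygen bonded directly to C8, with a carbonyl on that oxygen and a methoxy group on the carbonyl. N9-C5 forms, N7-C8 forms, and a ring of five atoms closes. Now we draw the partner reaction, `C[Si](C)(C)[N:9]=[N+:6]=[N-:7].C=CC[CH:8]=[CH2:5]>>C=CC[C@@H:8]1[N:7]=[N:6][N:9]([Si](C)(C)C)[CH2:5]1`. Here C8 carries an allyl group instead, with a methylene bonded directly to C8, and that methylene separates C8 from the group's own double bond. Everything else on the board stays as it was. The one change we have made sits on C8, an atom that gains a bond.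

What might we say from the drawings alone? The forecaster reasoned that the allyl alkene would be a plain, nearly unpolarized olefin with a sluggish cycloaddition. It reasoned that the oxygen on C8 would polarize the double bond, with C5 becoming electron-rich and C8 electron-poor. The forecaster argued, mistakenly, that this polarization would suit N7 arriving at C8 and N9 arriving at C5; it suits the opposite pairing, since an azide's nucleophilic end is the substituted nitrogen, here N9. The forecaster thought that the carbonyl would temper the oxygen's donation and keep the activation moderate. The forecaster expected the methoxycarbonyloxy member to have the lower barrier by a clear margin.

What follows is electronic energy at ωB97M-V/def2-TZVP on geometries from B3LYP-D3(BJ)/def2-SVP in the gas phase, with each barrier counted from the separated molecules, wherever nothing else is named. As to the order of the two barriers, the blind forecast that the methoxycarbonyloxy member would have the lower barrier does not hold: the barrier in electronic energy above the separated molecules at ωB97M-V/def2-TZVP//B3LYP-D3(BJ)/def2-SVP in the gas phase for the allyl member, 21.4 kcal/mol, is lower than that for the methoxycarbonyloxy member, 23.8 kcal/mol. The blind forecast of 2.0 kcal/mol for the gap by which the methoxycarbonyloxy member would lie below the other, both barriers taken in electronic energy above the separated molecules at ωB97M-V/def2-TZVP//B3LYP-D3(BJ)/def2-SVP in the gas phase, came out 4.4 kcal/mol too large.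

Let us put the two members side by side on the board. Going from the allyl group to the methoxycarbonyloxy group on C8, the barrier in electronic energy above the separated molecules at ωB97M-V/def2-TZVP//B3LYP-D3(BJ)/def2-SVP in the gas phase of the methoxycarbonyloxy member lies 2.4 kcal/mol above that of the allyl member.

Now we turn to the two transition states. The bond orders are of Wiberg's kind, in the IAO basis and the charges are IAO charges, at B3LYP-D3(BJ)/def2-SVP. The group stands on C8. The bonds we ask about are N7-C8, at that carbon, and then N9-C5, at the methylene end. At the transition state of the methoxycarbonyloxy member, N9-C5 and N7-C8 are about equally far along. Setting the members beside each other, the two members are about the same in the share of its change in bond order that N9-C5 has made, the share of its change in bond order that N7-C8 has made and the charge on N7, all at the transition state. On the position along the path, the transition state is early in both members.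

Next we write the charges beside the atoms, starting at the carbon that bears the group. The charge on C8 at the transition state of the allyl member, -0.13 e, is more negative than that at the transition state of the methoxycarbonyloxy member, 0.03 e. At the methylene end, the charge on C5 at the transition state of the methoxycarbonyloxy member, -0.28 e, is more negative than that at the transition state of the allyl member, -0.25 e. At the silyl-bearing nitrogen we have -0.43 e on N9 at the transition state of the allyl member and -0.41 e on N9 at the transition state of the methoxycarbonyloxy member.

We follow the step through to the ring, where the reaction energy in electronic energy between the separate, relaxed molecules of the two sides at ωB97M-V/def2-TZVP//B3LYP-D3(BJ)/def2-SVP in the gas phase for the methoxycarbonyloxy member, -24.8 kcal/mol, is higher than that for the allyl member, -26.0 kcal/mol.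

We close with the barriers once again, on the geometries' own footing. The barrier in electronic energy above the separated molecules at B3LYP-D3(BJ)/def2-SVP in the gas phase for the methoxycarbonyloxy member, 17.2 kcal/mol, is higher than that for the allyl member, 15.1 kcal/mol.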